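Let us start with what the forecaster could see, and what not. It saw the two drawn structures, the list of bonds that change, the method and the medium. It saw no energy, no distance, no bond order. You are in the same position for the next few minutes, so look at the structures with me.

The reactant is `C1C[CH2:7][N:8]=[CH:6][O:4]1`, a ring of six atoms. C6 is doubly bonded to N8 and singly bonded to the ring oxygen O4. On the other side of N8 sits C7, a saturated carbon that carries H7. The product is `C(C[CH:7]=[N+:8]=[CH-:6])[OH:4]`, an open chain. What has to happen? C7-H7 breaks, O4-H7 forms, and O4-C6 breaks, which opens the ring. The chain then ends in a hydroxyl group, and C7, N8 and C6 are left as a cumulated unit, drawn with a positive formal charge on N8 and a negative one on C6. The reacting atoms H7, C7, N8, C6 and O4 form a ring of five atoms at the transition state.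

How did the forecaster reason from there? The forecaster argued that the carbon-oxygen bond to be cut is a strong one. It reasoned that the hydrogen has to leave a saturated carbon, which it mistook for an unactivated one: C7 is in fact aza-allylic, as it sits on the nitrogen of the C=N bond. The forecaster judged that the charge-separated product would lie high in energy, and it expected the bent hydrogen transfer in the five-centre array to add further cost. From all this it expected a very costly climb. The forecaster reasoned that a step of this kind should have a saddle point that looks like the product. It therefore expected the ring-opening bond to be largely severed there, and it expected the new bond from oxygen to hydrogen to be only a little stretched beyond a normal hydroxyl bond.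

Now the calculation, geometry to begin with. The saddle point shows lengths of 1.07 Å for O4-H7 and 1.50 Å for O4-C6 and 1.90 Å for C7-H7 at the transition state. For reference, the calculation gives O4-C6 at 1.36 Å at the reactant end of the path and C7-H7 at 1.11 Å. On the other side it gives O4-H7 at 0.97 Å at the product end of the path.

How far has each bond come? A word on definitions is needed here: bond orders are Wiberg bond orders in the IAO basis and charges are IAO charges, at B3LYP-D3(BJ)/def2-SVP. By that count, C7-H7 has made 78% of its change in bond order at the transition state, and O4-H7 has made 73% of its change in bond order. For the ring-opening bond, O4-C6 has made 24% of its change in bond order. The calculation adds that the bond order of C7-H7 at the transition state, 0.21, is smaller than that of O4-C6, 0.81. The link between nitrogen and the carbon that gives up its hydrogen has a bond order of 1.41 for N8-C7 at the transition state. Over the whole set, on average the three forming and breaking bonds stand at 58% of their change in bond order.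

What about the sequence along the path? The path runs in one stage. Within it, along the path C7-H7 and O4-H7 change together, and along the path O4-H7 changes before O4-C6.

Where does the charge go while the hydrogen crosses? The calculation puts a charge of 0.13 e on H7 at the reactant end of the path and a charge of 0.29 e on H7 at the transition state. It also gives a charge of 0.19 e on C6 at the reactant end of the path and a charge of -0.08 e on C6 at the transition state.

Now you need energies, and with them a convention: the level is M06-2X/def2-TZVP//B3LYP-D3(BJ)/def2-SVP in the gas phase and the energies are given in electronic energy, unless something else is named; a barrier is counted from the minimum at the reactant end of the path. The calculation gives a barrier of 87.2 kcal/mol in electronic energy above the minimum at the reactant end of the path at M06-2X/def2-TZVP//B3LYP-D3(BJ)/def2-SVP in the gas phase. Does the choice of functional matter for this figure? You can judge for yourself: on this one geometry the barrier in electronic energy above the minimum at the reactant end of the path in the gas phase comes to 85.5 kcal/mol at B3LYP-D3(BJ)/def2-SVP, 86.3 kcal/mol at ωB97M-V/def2-TZVP and 87.2 kcal/mol at M06-2X/def2-TZVP. For the whole step the calculation gives a reaction energy of 52.8 kcal/mol in electronic energy between the minima at the two ends of the path at M06-2X/def2-TZVP//B3LYP-D3(BJ)/def2-SVP in the gas phase.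

That leaves the guesses, one at a time. On the height of the climb, the blind forecast of 65.0 kcal/mol for the barrier in electronic energy above the minimum at the reactant end of the path at M06-2X/def2-TZVP//B3LYP-D3(BJ)/def2-SVP in the gas phase came out 22.2 kcal/mol too low. On the new bond to hydrogen, the blind forecast of 1.15 Å for O4-H7 at the transition state came out 0.08 Å too long, which counts as a hit. On the ring-opening bond, the forecast of 2.15 Å for O4-C6 came out 0.65 Å too long. On the place of the saddle point along the path, the blind forecast that the transition state would be late does not hold: the saddle point is central.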